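Start from the drawing: `CC(=O)c1ccc(/[N:6]=[C:8](\C)[CH-:3][N+:7]#[C:4]C)cc1>>CC(=O)c1ccc(-[n:6]2[c:4](C)[n:7][cH:3][c:8]2C)cc1`. N6 carries a benzene ring with an acetyl group opposite it, and a double bond joins N6 to C8, which carries a methyl group. C3 stands next to C8, holds one hydrogen and the formal negative charge, and is bonded to N7, which holds the formal positive charge. N7 is triply bonded to C4, and C4 carries a methyl group of its own. N6 and C4 stand at the two ends of this chain, so the new bond C4-N6 closes a five-membered ring of N6, C8, C3, N7 and C4. In the product, C8-N6 drops to a single bond, C4-N7 drops to a double bond and C3-C8 rises to a double bond.

As drawn, from left to right, this step is a ring closure of a C-imidoyl nitrile ylide to an imidazole.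

What does it cost to reach the saddle point of this closure? One saddle point has several correct answers to that question. Which kind of energy is meant, at which level, in which medium, and how far does the figure move with each choice?

The terms have to be fixed before any figure: unless something else is named, an energy here is an electronic energy at ωB97M-V/def2-TZVP on geometries from B3LYP-D3(BJ)/def2-SVP in the gas phase, and a barrier is counted from the minimum at the reactant end of the path. On those terms the calculation arrives at a barrier of 0.8 kcal/mol in electronic energy above the minimum at the reactant end of the path at ωB97M-V/def2-TZVP//B3LYP-D3(BJ)/def2-SVP in the gas phase.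

A bare electronic energy leaves the vibrations uncounted, so what does zero-point energy do to it? With that term included, the closure shows a barrier of 0.7 kcal/mol in electronic energy with zero-point energy above the minimum at the reactant end of the path at ωB97M-V/def2-TZVP//B3LYP-D3(BJ)/def2-SVP in the gas phase.

What, then, is meant by an enthalpy of activation? It is the heat taken up at constant pressure in passing from the starting structure to the saddle point. For this closure the enthalpy comes out as a barrier of 0.1 kcal/mol in enthalpy above the minimum at the reactant end of the path at ωB97M-V/def2-TZVP//B3LYP-D3(BJ)/def2-SVP in the gas phase.

What does free energy make of the same saddle point? The harmonic treatment yields a barrier of 1.9 kcal/mol in free energy (harmonic, 1 atm) above the minimum at the reactant end of the path at ωB97M-V/def2-TZVP//B3LYP-D3(BJ)/def2-SVP in the gas phase.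

Does the handling of the low modes matter? The treatment after Grimme yields a barrier of 1.4 kcal/mol in free energy (low modes after Grimme, 1 atm) above the minimum at the reactant end of the path at ωB97M-V/def2-TZVP//B3LYP-D3(BJ)/def2-SVP in the gas phase.

And the standard state? Moved to the other standard state, the harmonic treatment yields a barrier of 1.9 kcal/mol in free energy (harmonic, 1 M) above the minimum at the reactant end of the path at ωB97M-V/def2-TZVP//B3LYP-D3(BJ)/def2-SVP in the gas phase.

So much for the kind of energy. What of the level of theory, with the geometries left alone? Keeping the structures of the saddle point and of the minima on both sides as B3LYP-D3(BJ)/def2-SVP gave them, the barrier in electronic energy above the minimum at the reactant end of the path in the gas phase is 1.1 kcal/mol at B3LYP-D3(BJ)/def2-SVP, 1.6 kcal/mol at M06-2X/6-311+G(d,p), 1.4 kcal/mol at PBE0-D3(BJ)/def2-TZVP, 1.4 kcal/mol at ωB97X-D/def2-TZVP and 0.8 kcal/mol at ωB97M-V/def2-TZVP.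

One level can also be set beside the one that produced the geometries: set against B3LYP-D3(BJ)/def2-SVP, M06-2X/6-311+G(d,p)//B3LYP-D3(BJ)/def2-SVP moves the barrier, counted from the minimum at the reactant end of the path, by 0.4 kcal/mol, which counts as about the same, both in electronic energy in the gas phase.

One question about the surroundings remains: does a continuum around the molecule change the height? Two solvents stand side by side: going from the gas phase to the SMD (solvation model based on density) continuum model of acetonitrile at B3LYP-D3(BJ)/def2-SVP, in electronic energy, raises the barrier, counted from the minimum at the reactant end of the path, by 1.1 kcal/mol; going from the gas phase to the SMD (solvation model based on density) continuum model of toluene at B3LYP-D3(BJ)/def2-SVP, in electronic energy, moves the barrier, counted from the minimum at the reactant end of the path, by 0.5 kcal/mol, which counts as about the same.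

Where does the closure lead? The step shows a -54.9 kcal/mol reaction energy in electronic energy between the minima at the two ends of the path at B3LYP-D3(BJ)/def2-SVP in the gas phase. The closure has a -62.6 kcal/mol reaction energy in electronic energy between the minima at the two ends of the path at ωB97M-V/def2-TZVP//B3LYP-D3(BJ)/def2-SVP in the gas phase.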